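Look at the two molecules as they are drawn before you think about any energy. The first is methanol, `[OH:6][CH3:4]`: a carbon, C4, carrying hydrogens, among them H4, and next to it the oxygen O6 with its own hydrogen H6. The second is `N[N:3]=[O:7]`: a nitrogen N3 joined by a double bond to the oxygen O7, with an amino group sitting on N3. The products are `C=O` and `NNO`.

What has to happen? Two hydrogens change owners. O6-H6 breaks and H6-N3 forms. C4-H4 breaks and H4-O7 forms. C4-O6 rises to a double bond, and N3-O7 drops to a single bond. Count the atoms involved, O6, H6, N3, O7, H4 and C4, and you see a ring of six atoms at the transition state.

Now, what would you guess from the drawing alone? A forecaster who saw only the structures reasoned that the amino group pushes electron density into the neighbouring nitrogen-oxygen unit. It reasoned that N3 should therefore take up H6 readily, as a proton, and that this transfer would run in front. The forecaster pictured H4 as leaving C4 like a hydride, and it thought that O7, already partly negative in its view, would be a reluctant receiver. It expected the cleavage at C4 to carry the weight of the barrier, so that C4-H4 should change before H4-O7. From this the forecaster expected a path in two stages through a single transition state. The forecaster judged that the transition state would be late. It also guessed a height for the barrier.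

Let us walk the path. Two conventions come in here: bond orders are Wiberg bond orders in the IAO basis and charges are IAO charges, and energies are given in electronic energy at B3LYP-D3(BJ)/def2-SVP in the gas phase, unless something else is named, and a barrier is counted from the complex of the two partners.

Where do the four bonds to hydrogen stand near the start of the stretch? The calculation gives a clear snapshot: at 3% of the stretch of the path in which the bonds change the electronic energy at B3LYP-D3(BJ)/def2-SVP in the gas phase is 16.5 kcal/mol above the complex of the two partners, with H6-N3 at 1.71 Å (bond order 0.10), H4-O7 at 1.80 Å (0.05), O6-H6 at 0.98 Å (0.78), C4-H4 at 1.11 Å (0.90).

Keep your eye on the same four bonds, and look again just beyond the top. There, at 51% of that stretch the energy is 48.4 kcal/mol, with H6-N3 at 1.11 Å (bond order 0.66), H4-O7 at 1.12 Å (0.60), O6-H6 at 1.38 Å (0.23), C4-H4 at 1.50 Å (0.27).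

Where is the top itself? According to the calculation, the transition state lies at 46% of the stretch of the path in which the bonds change. On its position: the blind forecast that the transition state would be late does not hold: judged by how far the bond changes have come, the transition state is central.

Do the two hydrogens travel one after the other? The calculation finds that along the path H6-N3 and H4-O7 change together. On the breaking side, along the path O6-H6 and C4-H4 change together. On the shape of the path: the blind forecast that the path would run in two stages does not hold: along the path the bonds change in one stage. On the sequence around H4: the forecast that C4-H4 would change before H4-O7 along the path stays open: the calculation does not settle it.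

How high is the climb? The calculation gives a barrier of 50.5 kcal/mol in electronic energy above the complex of the two partners at B3LYP-D3(BJ)/def2-SVP in the gas phase. With energies taken at the second level on the same geometries it gives a barrier of 58.4 kcal/mol in electronic energy above the complex of the two partners at ωB97M-V/def2-TZVP//B3LYP-D3(BJ)/def2-SVP in the gas phase. On the height: the blind forecast of 38.0 kcal/mol for the barrier in electronic energy above the complex of the two partners at B3LYP-D3(BJ)/def2-SVP in the gas phase came out 12.5 kcal/mol too low.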